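Two bonds have to change in `CC[C:9](=[O:2])/[C:7](Br)=[C:1](/C)[O:4][SiH3:5]>>CC/[C:9]([O:2][SiH3:5])=[C:7](\Br)[C:1](C)=[O:4]`: O2-Si5 has to be made and O4-Si5 has to be broken. The step drawn here, read from left to right, is a 1,5-shift of a silyl group between the two oxygens of a silyl enol ether of a 1,3-dicarbonyl compound. The reactant, `CC[C:9](=[O:2])/[C:7](Br)=[C:1](/C)[O:4][SiH3:5]`, is the silyl enol ether, with Si5 on O4 and O4 on C1. C1 also carries a methyl group and is drawn with a double bond to C7. C7 lies between C1 and C9 and bears a bromine atom. C9 is a ketone carbon: it carries an ethyl group and is drawn with a double bond to O2. Si5 carries three hydrogen atoms and passes from O4 to O2. In the drawing, C9-C7 rises to a double bond and C7-C1 drops to a single bond. C1-O4 rises to a double bond and O2-C9 drops to a single bond. The product, `CC/[C:9]([O:2][SiH3:5])=[C:7](\Br)[C:1](C)=[O:4]`, is a silyl enol ether too, with Si5 on O2 and O2 on C9. Its ketone carbon is C1, with O4 as the carbonyl oxygen. Every barrier here is an electronic energy at B3LYP-D3(BJ)/def2-SVP; barriers are heights above the reactant at its lowest located minimum; the structures are the gas-phase ones throughout, and a solvent model is laid on them in single-point calculations. This step has a barrier of 3.5 kcal/mol in a conductor-like polarizable continuum model of acetonitrile and one of 3.3 kcal/mol in the SMD (solvation model based on density) continuum model of acetonitrile, a shift of -0.2 kcal/mol with the change of model. With 171 steps of this class counted, a median shift of -0.2 kcal/mol is found, and a span of -0.3 kcal/mol to -0.2 kcal/mol for eight of ten; this step is one of the counted; it lies at the upper edge of that span. If a further step of this class is in question, the class's rule gives that step's barrier in the SMD model of acetonitrile as the one in the conductor-like model of acetonitrile less 0.2 kcal/mol, in most cases within 0.1 kcal/mol (so far does the span reach from its median); what the margin covers is the shift's spread among the counted steps, not a model's error. For the step at hand, 3.5 kcal/mol less 0.2 kcal/mol gives 3.3 kcal/mol, the very value computed in the SMD model of acetonitrile, to the tenth; with nothing taken off the gap would be 0.2 kcal/mol.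

How often such an estimate holds was counted on some computed cases of the class; for further cases it may hold less often.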